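`N=[C:9]=[NH:4].[O:7]=[CH:3][OH:2]`

Hydrogen is the sole substituent on each nitrogen of the carbodiimide `N=[C:9]=[NH:4]` and on C3 of formic acid `[O:7]=[CH:3][OH:2]`. The step as drawn is `N=[C:9]=[NH:4].[O:7]=[CH:3][OH:2]>>N=[C:9]([NH2:4])[O:7][CH:3]=[O:2]`. As drawn, from left to right, this step is an addition of a carboxylic acid to a carbodiimide over a ring of six, giving the O-acylisourea. C9 is the central carbon of the carbodiimide, and N4 is one of its two nitrogens, doubly bonded to it. In the acid, O7 is the carbonyl oxygen and O2 is the hydroxyl oxygen, which bears H2. The product side holds a single molecule, `N=[C:9]([NH2:4])[O:7][CH:3]=[O:2]`. Two bonds are new there: C9-O7 and N4-H2. The bond O2-H2 is gone. In the drawing, N4-C9 drops to a single bond, O7-C3 drops to a single bond, and C3-O2 rises to a double bond. N4 ends as an amino nitrogen carrying two hydrogens, the former H2 among them. O7 now links C9 to C3, and O2 is the carbonyl oxygen of the formyl group on O7. The class is one in which two molecules become one; energies, geometries and harmonic frequencies alike come from B3LYP-D3(BJ)/def2-SVP, gas phase; both reaction energies are differences between the separate, relaxed molecules of the two sides, product side less reactant side. The electronic reaction energy of this step, -19.8 kcal/mol, becomes -15.7 kcal/mol with zero-point energy: the correction amounts to +4.1 kcal/mol. Zero-point energy is what vibrations hold even at absolute zero; one molecule made from two has more vibrations than the two had together. For the 22,029 computed steps of whatever class in which two molecules become one, the largest with 28 non-hydrogen atoms, the correction has a median of +4.5 kcal/mol, and four in five lie between +3.4 kcal/mol and +5.6 kcal/mol; without a class to go by, the estimate is the electronic reaction energy plus 4.5 kcal/mol, give or take 1.1 kcal/mol. That margin comes from the classes counted, most of them cycloadditions, and holds less often outside them. In this one class 49 steps are counted: median correction +2.6 kcal/mol, four fifths of them between +2.4 kcal/mol and +2.9 kcal/mol; this step's own correction lies over that range. To estimate the reaction energy with zero-point energy of a further step of this class, add 2.6 kcal/mol to its electronic reaction energy and allow 0.3 kcal/mol (how far that range reaches from its median); neither margin says how accurate a reaction energy is at this level: each measures the spread of the correction. On this step, by the count of molecules alone, -19.8 kcal/mol plus 4.5 kcal/mol gives -15.3 kcal/mol, 0.4 kcal/mol from the computed -15.7 kcal/mol: inside the count's margin of 1.1 kcal/mol. Worked with the class's median, -19.8 kcal/mol plus 2.6 kcal/mol comes to -17.2 kcal/mol, 1.5 kcal/mol from the computed -15.7 kcal/mol, outside the class's margin of 0.3 kcal/mol; the nearer estimate is the coarser one.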